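Notes to self on `O=[CH:8][NH:5]C1CC1>>[H][H].O=[C:8]=[N:5]C1CC1`. Start from what is drawn. The reactant `O=[CH:8][NH:5]C1CC1` is a secondary formamide. C8 carries the carbonyl oxygen, the hydrogen H8 and the nitrogen N5. N5 carries H5 and a cyclopropyl ring, a ring of three carbons that appears unchanged in the product. The products are `[H][H]` and `O=C=NC1CC1`.

Bookkeeping of the bonds: C8-H8 breaks, N5-H5 breaks, and H8-H5 forms. C8-N5 is drawn single in the reactant and rises to a double bond in the isocyanate. The reacting atoms H8, C8, N5 and H5 make a ring of four atoms at the transition state.

What would one expect with only the structures in hand? The forecaster reasoned that H8 is hydride-like and H5 proton-like, so that the two could leave as a pair across C8-N5. The forecaster thought the cyclopropyl group a spectator that should leave the mechanism alone. It reasoned that a four-membered arrangement with two strong bonds breaking and the new bond only partly made would be costly, and it expected the barrier to be that of this class of eliminations. On sequence, the forecaster argued that C8-H8 would loosen first, that H8 would then swing toward H5, and that N5-H5 would be the last to let go. H8-H5 should therefore change before N5-H5. The forecaster judged the transition state to be central, reasoning that N5-H5 would be only partly broken there. It pictured a single saddle with no intermediate, so that the path should run in one stage.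

Now the calculation. Conventions, so I do not mix things up later: what follows is electronic energy at B3LYP-D3(BJ)/def2-SVP in the gas phase wherever nothing else is named, with each barrier counted from the minimum at the reactant end of the path. Also, charges are IAO charges and bond orders are Wiberg bond orders in the IAO basis.

Walk the path from the reactant end. The thing to look at near the start of the stretch is where the two hydrogens stand relative to each other and to their parent atoms: 6% into the stretch of the path in which the bonds change, the electronic energy at B3LYP-D3(BJ)/def2-SVP in the gas phase stands at 38.5 kcal/mol above the minimum at the reactant end of the path; H8-H5 is 1.49 Å long (bond order 0.02), C8-H8 is 1.28 Å long (0.79), N5-H5 is 1.05 Å long (0.82).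

Next, where is the top, and what do the three bonds look like there? The transition state comes at 44% of the stretch of the path in which the bonds change. Check the two hydrogens against C8 and N5 again at that point: 44% into the stretch of the path in which the bonds change, the electronic energy at B3LYP-D3(BJ)/def2-SVP in the gas phase stands at 80.9 kcal/mol above the minimum at the reactant end of the path; H8-H5 is 1.00 Å long (bond order 0.36), C8-H8 is 1.53 Å long (0.36), N5-H5 is 1.39 Å long (0.34).

For the four-membered ring at the saddle, at the transition state, N5-H5 and C8-H8 are about equally far along. For the new bond, at the transition state, H8-H5 is less advanced than C8-H8.

The midpoints of change are worth writing down one by one. N5-H5 reaches half of its change at 37% of the stretch of the path in which the bonds change. C8-H8 reaches half of its change at 38% of that stretch. H8-H5 reaches half of its change at 52% of that stretch.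

Turning to the sequence: the blind forecast that H8-H5 would change before N5-H5 along the path has the numbers leaning against it: they put N5-H5 ahead, though not by enough on every measure for a firm call.

As for the location of the saddle, the forecast that the transition state would be central holds: judged by how far the bond changes have come, the transition state is central.

The forecast that the path would run in one stage holds: the path has a single stage.

How high is the climb? The optimised path has a barrier in electronic energy above the minimum at the reactant end of the path at B3LYP-D3(BJ)/def2-SVP in the gas phase that comes to 80.9 kcal/mol. The single-point energies on the same geometries give a barrier in electronic energy above the minimum at the reactant end of the path at ωB97M-V/def2-TZVP//B3LYP-D3(BJ)/def2-SVP in the gas phase that comes to 84.1 kcal/mol.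

On the height itself, the blind forecast of 76.0 kcal/mol for the barrier in electronic energy above the minimum at the reactant end of the path at B3LYP-D3(BJ)/def2-SVP in the gas phase came out 4.9 kcal/mol too low.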